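How far along its path does the saddle point of this step lie, and does the step go with the others of its class?

Start with the bonds that have to be made and broken, read off the labelled reaction `O=[N+]([O-])c1cccc(/[N:5]=[CH:8]/[O:9][c:3]2ccccc2)c1>>O=[N+]([O-])c1cccc([N:5]([CH:8]=[O:9])[c:3]2ccccc2)c1`: C3-N5 forms and C3-O9 breaks.

As drawn, from left to right, this step is a Chapman rearrangement.

Now take the reactant atom by atom. N5 is joined by a double bond to C8, and C8 carries one hydrogen and a single bond to O9. O9 is joined in turn to C3, a carbon of an unsubstituted phenyl ring. The reacting atoms therefore make a chain that runs from N5 through C8 and O9 to C3. N5 has one further neighbour, a carbon of another six-membered ring, and that ring bears a nitro group meta to N5: one ring carbon lies between the carbon that holds N5 and the carbon that holds the nitro group. The ring positions next to C3 bear hydrogen, and so do the ring positions next to the carbon that holds N5. The nitro group, with its formal plus charge on nitrogen and its formal minus charge on one oxygen, stands unchanged on both sides of the arrow, and the molecule as a whole is neutral.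

Turn to the product. The phenyl ring has moved from O9 to N5, and C3 is its point of attachment on both sides. N5 now has three neighbours: C3, the carbon of the nitro-bearing ring, and C8. C8 keeps its hydrogen and stays joined to both N5 and O9, but the orders of these two bonds change: O9-C8 rises to a double bond, and C8-N5 drops to a single bond. O9 was joined to two atoms in the reactant and is now the oxygen of a formyl group on N5. Nothing enters or leaves, so reactant and product are isomers, and both six-membered rings come through intact. The four bonds to keep in view are C3-N5, C3-O9, O9-C8 and C8-N5.

Counted from the minimum at the reactant end of the path, the energies are electronic, at B3LYP-D3(BJ)/def2-SVP in the gas phase; how far a bond has come is measured by the share made of its change in Wiberg bond order from end to end of the path. The barrier comes to 45.1 kcal/mol, the reaction energy to -16.4 kcal/mol. At the saddle point C3-N5 measures 1.93 Å (bond order 0.46) and C3-O9 measures 1.82 Å (bond order 0.49). At the saddle point the two forming and breaking bonds have come 47% of their way on the mean; its class, 111 steps computed alike, has a median of 46%, with eight of ten from 45% to 47%: this step lies at the upper edge of that span, within a point of its end. Cut in two at their median reaction energy, -18.7 kcal/mol, these steps stand so: the more downhill half has its saddle points at a median of 46%, the other half at 46%: within a point of each other: in this class the two halves do not part; this step is of the less downhill half. Three classes computed alike, in the order of their median reaction energies, each with that median and with the median of how far the bonds have come at its saddle points: an epoxidation of an alkene by a peracid (the Prilezhaev reaction), 176 steps: -53.6 kcal/mol, 27%; this step's class, 111 steps: -18.7 kcal/mol, 46%; a loss of carbon dioxide from a 1,3,4-oxathiazol-2-one to a nitrile sulfide, 144 steps: +8.4 kcal/mol, 62%. Within one point of the median of this step's class: there lie eight of ten or more of its steps, and so much a next step of the class has to allow for.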